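Look at the two drawn structures and ask what a forecaster thought on seeing them. The forecaster pictured one carbon group shifting from one terminus of a three-carbon unit to the other. Here is the reaction, so that you can read the labels yourself: `C[C@@H:4]([C:2](N)=[C:8]=O)[C@@H:7](C)O>>C/[CH:4]=[C:2](/N)[C:8](=O)[C@@H:7](C)O`.

What do the drawings alone say? In the reactant `C[C@@H:7](O)[C@@H:4](C)[C:2](N)=[C:8]=O`, C4 carries a methyl group and is bonded to C7 and to C2. C7 carries a methyl group and the hydroxyl group. C2 carries the amino group and is doubly bonded to C8, which is doubly bonded to oxygen. In the product `C/[CH:4]=[C:2](/N)[C:8](=O)[C@@H:7](C)O`, C7 sits on C8. C7-C4 breaks and C7-C8 forms. C8-C2 drops to a single bond, and C2-C4 rises to a double bond. The four reacting atoms C7, C4, C2 and C8 form a ring of four at the saddle point.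

Now the reasoning toward the guesses. The forecaster reasoned that C7 would bridge C4 and C8 with partial bonds to both. It reasoned that a migrating saturated carbon has no lone pair and no pi system with which it could grip two partners at once. The forecaster judged the orbital match at the cumulated unit to be poor. In the forecaster's view the amino group on C2 could do nothing to spread charge onto the termini, and the hydroxyl group on C7 was mistakenly thought to be remote from the change, when in fact it sits on the migrating carbon itself. The barrier was therefore expected to be high, although the forecaster expected the product to be the more stable side. What of the look of the saddle point? The forecaster argued that the bridging shape should force the two distances toward one another, and it concluded that the transition state would be central. The forecaster expected the breaking bond to be stretched and the forming bond to be the longer of the two.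

What does the calculation give for the geometry? At the saddle point it finds C7-C4 at 2.43 Å and C7-C8 at 2.25 Å at the transition state. The guess that the forming bond would be the longer of the two does not hold. To ask how much bonding is left you need a convention: bond orders are Wiberg bond orders in the IAO basis and charges are IAO charges, at B3LYP-D3(BJ)/def2-SVP on the data set's geometries. The calculation then gives C7-C4 with a bond order of 0.33 at the transition state and C7-C8 with a bond order of 0.34. The two bonds of the ring that are kept show C8-C2 with a bond order of 1.43 and C2-C4 with a bond order of 1.20. On how far each has changed: C7-C4 has made 66% of its change in bond order, and C7-C8 has made 36% of its change in bond order. As a mean, on average the two forming and breaking bonds stand at 51% of their change in bond order.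

How high is the saddle point? A word on conventions: the level is B3LYP-D3/TZVP in the gas phase and the energies are given in electronic energy, unless something else is named; a barrier is counted from the reactant as the data set optimised it on its own. The energies are the RGD1 data set's own, at B3LYP-D3/TZVP; the set assigned the saddle point to this reaction with a trained classifier and reports no path followed from it at a DFT level; bond orders and charges are ours, at B3LYP-D3(BJ)/def2-SVP on the data set's geometries. The data set lists this step in the opposite direction: the side told here as the reactant is the one that it lists as the product, and the barrier told here is counted from the data set's own energies of the saddle point and of that side. The calculation gives a barrier of 68.3 kcal/mol in electronic energy at B3LYP-D3/TZVP in the gas phase (above the reactant as the data set optimised it on its own). Between the two sides it gives a reaction energy of -13.9 kcal/mol in electronic energy at B3LYP-D3/TZVP in the gas phase (between the molecules of the two sides, each as the data set optimised it on its own). For the back reaction the calculation gives a reverse barrier in electronic energy at B3LYP-D3/TZVP in the gas phase (above the product as the data set optimised it on its own) that comes to 82.2 kcal/mol.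

Now go through the items one by one with me. On the barrier: the blind forecast of 48.0 kcal/mol for the barrier in electronic energy at B3LYP-D3/TZVP in the gas phase (above the reactant as the data set optimised it on its own) lies 20.3 kcal/mol under the calculated value. On the breaking bond: the blind forecast of 2.05 Å for C7-C4 at the transition state is 0.38 Å shorter than the calculated value. On the forming bond: the forecast of 2.25 Å for C7-C8 is exactly the calculated value and counts as a hit. On the character of the saddle point: the blind forecast that the transition state would be central holds: this is a central transition state.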